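`F/[CH:5]=[CH:4]/[CH:8]=[CH2:3].CC(C)[CH:9]=[O:7]>>CC(C)[C@@H:9]1[CH2:3][CH:8]=[CH:4][C@H:5](F)[O:7]1`

`[CH2:3]=[CH:8][CH:4]=[CH2:5].CC(C)[CH:9]=[O:7]>>CC(C)[C@H:9]1[CH2:3][CH:8]=[CH:4][CH2:5][O:7]1`

As drawn, from left to right, either reaction is a hetero-Diels-Alder reaction of a diene with a heterodienophile.

One atom is all that changes between the two schemes: on C5 of the diene the fluoro member carries a fluorine, and the hydrogen member carries a hydrogen at that spot. Everything else is common ground. The fluoro member starts from fluorobutadiene, a four-carbon chain running C3, C8, C4, C5 with double bonds at C3-C8 and C4-C5; the hydrogen member starts from plain butadiene, numbered alike. Both meet the same partner, isobutyraldehyde, whose aldehyde carbon C9 bears an isopropyl group and is double-bonded to O7. In both reactions two new bonds form, C3-C9 and C5-O7, one at each end of the diene. C3-C8, C4-C5 and C9-O7 each drop to a single bond, and C8-C4 rises to a double bond. The changed group sits directly on a reacting atom: C5 gains the new bond to O7. Each product is a six-membered ring of five carbons and O7, with the isopropyl group on C9. In the fluoro member's product the fluorine stays on C5, right beside the ring oxygen, and C5 is a stereocentre alongside C9; in the hydrogen member's product C5 is a plain methylene and C9 is the one stereocentre.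

All barriers here are electronic energies from one level, B3LYP-D3(BJ)/def2-SVP; a barrier means, for both members, the height above the separated molecules; both media are asked on one set of geometries, optimised in the gas phase; no lower barrier is named where the two lie within 1.0 kcal/mol.

The fluoro member comes to a barrier of 18.3 kcal/mol in the gas phase, the hydrogen member to one of 21.7 kcal/mol; between the two lies a gap of 3.4 kcal/mol, the fluoro member being the lower.

In a conductor-like polarizable continuum model of acetonitrile the barrier is 19.8 kcal/mol for the fluoro member and 23.2 kcal/mol for the hydrogen member: the two lie 3.4 kcal/mol apart, and the fluoro member has the lower barrier.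

The barriers move by +1.5 kcal/mol for the fluoro member and by +1.5 kcal/mol for the hydrogen member between the gas phase and the conductor-like model of acetonitrile: taken as the hydrogen member's barrier less the fluoro member's, the gap is +3.4 kcal/mol before the change and after, no move to the tenth.

For the 501 pairs counted in this class, which 513 reactions make up, barriers move by 0.9 kcal/mol in the median, gaps by 0.6 kcal/mol, each taken without its sign; in eight of ten pairs the gap moves by 1.3 kcal/mol at most; where the gap is called in the gas phase, in 350 pairs, the order holds in the conductor-like model of acetonitrile in 322, turns in none and is too close to call in 28; this pair is one of those counted.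

With a further pair of the class in view, the gap in the gas phase stands for the gap in the conductor-like model of acetonitrile, give or take 1.3 kcal/mol in eight cases of ten; against a gap's 0.6 kcal/mol, a barrier's own median move is 0.9 kcal/mol: more, but not twice as much; none of these numbers says how accurate the continuum model is.

This pair's gap moves by 0.0 kcal/mol, within the 1.3 kcal/mol that eight of ten keep; and the order stands: the lower barrier is the fluoro member's in the gas phase and in the conductor-like model of acetonitrile.

How often such an estimate holds was counted on some computed cases of the class; for further cases it may hold less often.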